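`C[S:6][O:2][CH2:3][C:5]#[C:8]c1ncco1`

Bonds to make and break here: C8-S6 forms and C3-O2 breaks. Around them, C5-C3 rises to a double bond, O2-S6 rises to a double bond, and C8-C5 starts as a triple bond and ends as a double one. Walk along `C[S:6][O:2][CH2:3][C:5]#[C:8]c1ncco1`: a methyl group on S6, S6 joined to O2, O2 joined to the methylene carbon C3, then C5 and C8 of the triple bond. S6 stays on O2 and picks up C8, while O2 lets go of C3, giving `[CH2:3]=[C:5]=[C:8](c1ncco1)[S@@:6](C)=[O:2]`. The atoms S6, O2, C3, C5 and C8 form a ring of five atoms at the transition state.

Two molecules to compare, with one change between them. The group on C8 is an oxazol-2-yl ring in `C[S:6][O:2][CH2:3][C:5]#[C:8]c1ncco1` and a 2-chlorophenyl ring in `C[S:6][O:2][CH2:3][C:5]#[C:8]c1ccccc1Cl`. Everything else is identical. The change sits directly on an atom that gains a bond: C8 is one end of the new C8-S6 bond.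

Open questions for myself: how high is the barrier in each member, how long are the two reacting bonds at each saddle point, what charge sits on their atoms, and where does the step end?

A note for later: energies are given in electronic energy at ωB97M-V/def2-TZVP//B3LYP-D3(BJ)/def2-SVP in the gas phase, unless something else is named, and a barrier is counted from the minimum at the reactant end of the path. Barrier next. Going from the 2-chlorophenyl member to the oxazol-2-yl member lowers the barrier in electronic energy above the minimum at the reactant end of the path at ωB97M-V/def2-TZVP//B3LYP-D3(BJ)/def2-SVP in the gas phase by 9.1 kcal/mol, from 23.8 kcal/mol to 14.7 kcal/mol.

Now the saddle points, with one more convention to keep in mind: charges are IAO charges and bond orders are Wiberg bond orders in the IAO basis, at B3LYP-D3(BJ)/def2-SVP. Take the forming bond at the atom carrying the group. How long is it? C8-S6 at the transition state of the 2-chlorophenyl member, 2.37 Å, is longer than that bond at the transition state of the oxazol-2-yl member, 2.03 Å. Then the breaking bond, and the same question. C3-O2 at the transition state of the 2-chlorophenyl member, 2.03 Å, is longer than that bond at the transition state of the oxazol-2-yl member, 1.76 Å. Where on the path does each saddle point stand? The transition state of the oxazol-2-yl member is late, and the transition state of the 2-chlorophenyl member is central. Which reacting bond has come further in the oxazol-2-yl case? At the transition state of the oxazol-2-yl member, C8-S6 is further along than C3-O2.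

Charges next, on the four atoms at the ends of the two bonds. At the forming bond, the charge on C8 at the transition state of the oxazol-2-yl member, -0.16 e, is more negative than that at the transition state of the 2-chlorophenyl member, -0.08 e, and the charge on S6 at the transition state of the 2-chlorophenyl member, 0.70 e, is more negative than that at the transition state of the oxazol-2-yl member, 0.83 e. At the breaking bond, the charge on C3 at the transition state of the oxazol-2-yl member, -0.11 e, is more positive than that at the transition state of the 2-chlorophenyl member, -0.17 e, and the charge on O2 at the transition state of the oxazol-2-yl member, -0.64 e, is more positive than that at the transition state of the 2-chlorophenyl member, -0.67 e.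

Where does the step end? The reaction energy in electronic energy between the minima at the two ends of the path at ωB97M-V/def2-TZVP//B3LYP-D3(BJ)/def2-SVP in the gas phase for the oxazol-2-yl member, -5.9 kcal/mol, is lower than that for the 2-chlorophenyl member, -1.3 kcal/mol.

And the C8-S6 distance at the transition state, does it go along with the barrier in this pair?

In this pair the lower barrier in electronic energy above the minimum at the reactant end of the path at ωB97M-V/def2-TZVP//B3LYP-D3(BJ)/def2-SVP in the gas phase goes with the shorter C8-S6 distance at the transition state.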